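`N#Cc1cccc([C@@H:3]([O:1][CH:4]=[CH2:7])[CH:6]=[CH2:5])c1`

Two bonds carry this step: C7-C5 forms and O1-C3 breaks. The starting material is `N#Cc1cccc([C@@H:3]([O:1][CH:4]=[CH2:7])[CH:6]=[CH2:5])c1`, an allyl vinyl ether with a cyano-substituted phenyl ring on C3. O1 links C3 to the vinyl carbon C4, and C4 is doubly bonded to the terminal methylene C7. On the other side, C3 bears the vinyl group made of C6 and C5. Joining the two methylene ends and cutting the ether link gives `N#Cc1cccc(/[CH:3]=[CH:6]\[CH2:5][CH2:7][CH:4]=[O:1])c1`. The remaining four bonds shift accordingly. C4-O1 rises to a double bond, which makes the aldehyde. C3-C6 rises to a double bond next to the aryl ring. C7-C4 drops to a single bond, and C6-C5 drops to a single bond.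

At the saddle point the reacting atoms O1, C4, C7, C5, C6 and C3 form a ring of six atoms, and its shape is a boat. That saddle point and the minima on both sides were optimised at B3LYP-D3(BJ)/def2-SVP in the gas phase; each further level is a single point on those structures.

A chemist who reads a barrier in a paper reads a barrier at some level. How high is this one at the level of the geometries? What do the other two levels give for the same saddle point? By how much does each of them differ from the first?

A word on bookkeeping: energies are given in electronic energy at B3LYP-D3(BJ)/def2-SVP in the gas phase, unless something else is named, and a barrier is counted from the reactant at its lowest located minimum. For the barrier of this rearrangement, with the saddle point and the minima on both sides kept as optimised at B3LYP-D3(BJ)/def2-SVP, the barrier in electronic energy above the reactant at its lowest located minimum in the gas phase comes to 29.1 kcal/mol at B3LYP-D3(BJ)/def2-SVP, 27.6 kcal/mol at B3LYP-D3(BJ)/def2-TZVP and 31.5 kcal/mol at PBE0-D3(BJ)/def2-TZVP.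

The energy of the whole step comes next. The calculation finds a reaction energy of -20.4 kcal/mol in electronic energy between the separate, relaxed molecules of the two sides at B3LYP-D3(BJ)/def2-SVP in the gas phase. With the second level the result is a reaction energy of -19.3 kcal/mol in electronic energy between the separate, relaxed molecules of the two sides at B3LYP-D3(BJ)/def2-TZVP//B3LYP-D3(BJ)/def2-SVP in the gas phase. The third level yields a reaction energy of -20.4 kcal/mol in electronic energy between the separate, relaxed molecules of the two sides at PBE0-D3(BJ)/def2-TZVP//B3LYP-D3(BJ)/def2-SVP in the gas phase.

Now the shifts of the barrier against the level of the geometries, in the same order. In electronic energy in the gas phase, the change from B3LYP-D3(BJ)/def2-SVP to B3LYP-D3(BJ)/def2-TZVP//B3LYP-D3(BJ)/def2-SVP lowers the barrier, counted from the reactant at its lowest located minimum, by 1.5 kcal/mol. In electronic energy in the gas phase, the change from B3LYP-D3(BJ)/def2-SVP to PBE0-D3(BJ)/def2-TZVP//B3LYP-D3(BJ)/def2-SVP raises the barrier, counted from the reactant at its lowest located minimum, by 2.3 kcal/mol.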